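Let us start with what stands on the board: `FC(F)(F)c1ccc([C:1]#[CH:5])cc1.Cl[B:9](Cl)[Cl:3]>>FC(F)(F)c1ccc(/[C:1](=[CH:5]/[B:9](Cl)Cl)[Cl:3])cc1`. C1 carries a benzene ring, and that ring has a trifluoromethyl group para to C1. C5 carries a single hydrogen. B9 carries three chlorines, and Cl3 is the one that changes partner. On the right, B9 sits on C5 and keeps two chlorines, Cl3 sits on C1, and the hydrogen stays on C5. Reading the two sides against each other, we see C5-B9 form, C1-Cl3 form and B9-Cl3 break. C5-C1 is drawn triple on the left and double on the right, and the drawn product has B9 and Cl3 on the same side of it.

The step drawn here, read from left to right, is a haloboration of an alkyne, boron and the halogen adding to one side over four centres.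

The saddle point and the minima on both sides were optimised at B3LYP-D3(BJ)/def2-SVP in the gas phase, and every other level we use here is a single point on those geometries. That leaves us with open questions. How high is the barrier at the geometry's own level? What happens to that figure when we keep the structures and go to another level? How far does the reaction energy depend on the level?

For what comes next, energies are given in electronic energy at B3LYP-D3(BJ)/def2-SVP in the gas phase, unless something else is named, and a barrier is counted from the separated molecules.

We take the shifts ahead of the barriers, beginning with the level that differs from the geometry's own in its basis set alone. Here, in electronic energy in the gas phase, the change from B3LYP-D3(BJ)/def2-SVP to B3LYP-D3(BJ)/6-31G(d)//B3LYP-D3(BJ)/def2-SVP lowers the barrier, counted from the separated molecules, by 2.9 kcal/mol. Our next stop is another functional on the same basis set: in electronic energy in the gas phase, the change from B3LYP-D3(BJ)/def2-SVP to PBE0-D3(BJ)/def2-SVP//B3LYP-D3(BJ)/def2-SVP lowers the barrier, counted from the separated molecules, by 2.9 kcal/mol. Then we come to two levels that differ from the geometry's own in functional and in basis set. For the first of them, in electronic energy in the gas phase, the change from B3LYP-D3(BJ)/def2-SVP to ωB97M-V/def2-TZVP//B3LYP-D3(BJ)/def2-SVP raises the barrier, counted from the separated molecules, by 4.5 kcal/mol. And for the second, in electronic energy in the gas phase, the change from B3LYP-D3(BJ)/def2-SVP to ωB97X-D/def2-TZVP//B3LYP-D3(BJ)/def2-SVP raises the barrier, counted from the separated molecules, by 5.9 kcal/mol.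

Now we write the barriers themselves beside those shifts, in the same order of levels. On the geometries optimised at B3LYP-D3(BJ)/def2-SVP, the saddle point's and those of the minima on both sides, the barrier in electronic energy above the separated molecules in the gas phase comes to 9.2 kcal/mol at B3LYP-D3(BJ)/def2-SVP, 6.3 kcal/mol at B3LYP-D3(BJ)/6-31G(d), 6.3 kcal/mol at PBE0-D3(BJ)/def2-SVP, 13.7 kcal/mol at ωB97M-V/def2-TZVP and 15.1 kcal/mol at ωB97X-D/def2-TZVP.

Let us turn to the two ends of the step, the separate molecules on the left and `FC(F)(F)c1ccc(/C(Cl)=C/B(Cl)Cl)cc1` on the right. The calculation finds for the drawn step a reaction energy of -21.4 kcal/mol in electronic energy between the separate, relaxed molecules of the two sides at B3LYP-D3(BJ)/def2-SVP in the gas phase. Next in our order stands a reaction energy of -23.1 kcal/mol in electronic energy between the separate, relaxed molecules of the two sides at B3LYP-D3(BJ)/6-31G(d)//B3LYP-D3(BJ)/def2-SVP in the gas phase. Then comes a reaction energy of -24.8 kcal/mol in electronic energy between the separate, relaxed molecules of the two sides at PBE0-D3(BJ)/def2-SVP//B3LYP-D3(BJ)/def2-SVP in the gas phase. The remaining two levels give a reaction energy of -17.6 kcal/mol in electronic energy between the separate, relaxed molecules of the two sides at ωB97M-V/def2-TZVP//B3LYP-D3(BJ)/def2-SVP in the gas phase and a reaction energy of -17.8 kcal/mol in electronic energy between the separate, relaxed molecules of the two sides at ωB97X-D/def2-TZVP//B3LYP-D3(BJ)/def2-SVP in the gas phase.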